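`CC(=O)[CH:7]=[N+:3]=[N-:8].CC[C:9](C)=[CH2:5]`

Two bonds have to be made and none broken outright: C7-C5 forms, N8-C9 forms, and in the same step C7-N3 drops to a single bond and C5-C9 drops to a single bond. With labels on the reacting atoms, the reaction is `CC(=O)[CH:7]=[N+:3]=[N-:8].CC[C:9](C)=[CH2:5]>>CC[C@:9]1(C)[N:8]=[N:3][C@@H:7](C(C)=O)[CH2:5]1`. One reactant is the diazo ketone `CC(=O)C=[N+]=[N-]`, labelled `CC(=O)[CH:7]=[N+:3]=[N-:8]`. Its diazo carbon, C7, carries one hydrogen and an acetyl group. C7 is double-bonded to the central nitrogen N3, which has the formal positive charge, and N3 is double-bonded to the terminal nitrogen N8, which has the formal negative charge. The other reactant is the alkene `C=C(C)CC`, labelled `CC[C:9](C)=[CH2:5]`. Its carbon C5 is the methylene end of the double bond and carries two hydrogens. Its carbon C9 is the substituted end and carries a methyl group and an ethyl group. The product, `CC[C@@]1(C)C[C@H](C(C)=O)N=N1`, labelled `CC[C@:9]1(C)[N:8]=[N:3][C@@H:7](C(C)=O)[CH2:5]1`, is a five-membered ring that runs through C9, N8, N3, C7 and C5. The diazo unit gives three of these ring atoms, C7, N3 and N8, and the alkene gives two, C5 and C9. A double bond joins the two ring nitrogens. The acetyl group and the hydrogen stay on C7, which stands between N3 and C5 in the ring. The methyl and ethyl groups stay on C9, which stands between N8 and C5 and carries four carbon or nitrogen neighbours. C5 is now a ring methylene group flanked by C7 and C9. As drawn, C7 and C9 are both stereocentres of the product. At the transition state the reacting atoms form a ring of five atoms, with the carbonyl of the acetyl group s-trans to the reacting C7-N3 double bond. A card of this reaction's class is counted over 55 reactions that we have computed ourselves, each with a path that joins its two ends; each is, as drawn, a 1,3-dipolar cycloaddition of a diazo compound to an alkene; all of them are computed here along the path that bonds the substituted carbon of the alkene to the nitrogen end of the dipole, pair a diazo compound with a 1,1-disubstituted alkene, and vary in the group on the diazo carbon and in the second group on the carbon that bears a methyl group. A barrier counts from the separated molecules; all energies are electronic, at ωB97M-V/def2-TZVP//B3LYP-D3(BJ)/def2-SVP in the gas phase. The card's barriers have a median of 16.9 kcal/mol; eight of ten lie between 11.4 kcal/mol and 22.4 kcal/mol. As an estimate for a member left out, the median of the others has a mean absolute error of 3.8 kcal/mol; for 31% of the members it lies within two kcal/mol. For this reaction the estimate, the median of the other members, is 16.7 kcal/mol. Its calculated barrier is 20.1 kcal/mol. Among the card's barriers this one lies inside the span that holds eight of ten. At 3.4 kcal/mol too low, the estimate's miss is about as large as the card's mean error of 3.8 kcal/mol. At the saddle point, C7-C5 measures 2.11 Å to 2.24 Å in eight of ten of the card's reactions, 2.19 Å by the card's estimate and 2.23 Å in the calculation; N8-C9 measures 2.21 Å to 2.47 Å in eight of ten of the card's reactions, 2.33 Å by the card's estimate and 2.22 Å in the calculation. By how far its bonds have changed, this is an early transition state.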